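The forecaster could see the two drawn reactants, the drawn product, the atom labels and the list of bonds that change; no energy, no length and no bond order of the calculation was at hand. To fix the names, partner A is `[CH2-:3]/[N+:7](C)=[CH:6]/C#N`, which bears C3, C6 and N7, and partner B is `[CH:1]#[C:5]COC`, which bears C1 and C5. As drawn, the first molecule carries a formal positive charge on N7 and a formal negative charge on the methylene carbon C3, while C6 bears a hydrogen and the cyano group. The second molecule is an alkyne in which C1 is the terminal carbon with a hydrogen and C5 bears the methoxymethyl group. In the product `COC[C:5]1=[CH:1][CH2:3][N:7](C)[C@H:6]1C#N` a five-membered ring has closed. C6-C5 forms and C3-C1 forms, N7-C6 drops from a double to a single bond, and C5-C1 is drawn as a double bond in the ring.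

The forecaster reasoned that the two ends of the charged molecule would differ. It thought, probably mistakenly, that the methylene carbon should hold the greater part of the negative charge and should be the more nucleophilic end; both are more likely true of C6, where the cyano group stabilises the charge. On the forecaster's premise, the cyano group was expected to draw electron density away from its carbon and to make that end the poorer partner. On the alkyne the forecaster judged that the terminal carbon should be the open site for attack by the methylene end, and that the carbon with the methoxymethyl group should be less accessible. From both arguments the forecaster concluded that the bond from the methylene carbon would be the shorter of the two at the transition state, and that the bond from the cyano-bearing carbon would be distinctly longer. For the barrier the forecaster argued that the ether group should do little to activate the alkyne, and that the cyano group should stabilise the charged molecule and reduce its reactivity. It reasoned as well that a charge-separated species would still be reactive and that the ring closure should release much energy, so a barrier of middling height was expected. The forecaster inferred that a transition state with two long forming bonds on a strongly energy-releasing path should lie early.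

The geometry of the saddle point comes first. The optimised structure has C6-C5 at 2.52 Å at the transition state. For this bond, the forecast of 2.50 Å for C6-C5 is 0.02 Å shorter than the calculated value and counts as a hit. The other contact, from the methylene carbon to the terminal alkyne carbon, appears with C3-C1 at 2.36 Å. The forecast of 2.22 Å for C3-C1 is 0.14 Å shorter than the calculated value and counts as a hit. At the far end of the path the calculation finds C6-C5 at 1.52 Å at the product end of the path and C3-C1 at 1.50 Å.

The height of the saddle point needs a convention: barriers are counted from the complex of the two partners; unless something else is named they are given in electronic energy, in the gas phase, at ωB97M-V/def2-TZVP//B3LYP-D3(BJ)/def2-SVP. Splitting the energy into the parts of the two molecules, the 6.4 kcal/mol of electronic energy to distort partner A, the 6.3 kcal/mol of electronic energy to distort partner B and the electronic interaction energy of -14.6 kcal/mol between them add up to the barrier of -1.9 kcal/mol in electronic energy above the separated molecules at B3LYP-D3(BJ)/def2-SVP in the gas phase. Counted from the complex, the climb comes out as a barrier of 6.0 kcal/mol in electronic energy above the complex of the two partners at ωB97M-V/def2-TZVP//B3LYP-D3(BJ)/def2-SVP in the gas phase. Set against that number, the blind forecast of 16.0 kcal/mol for the barrier in electronic energy above the complex of the two partners at ωB97M-V/def2-TZVP//B3LYP-D3(BJ)/def2-SVP in the gas phase lies 10.0 kcal/mol over the calculated value. The ring closure itself comes with a -72.8 kcal/mol reaction energy in electronic energy between the minima at the two ends of the path at ωB97M-V/def2-TZVP//B3LYP-D3(BJ)/def2-SVP in the gas phase.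

What remains is how far the bonding has changed at the saddle point, and here the charges are IAO charges and the bond orders are of Wiberg's kind, in the IAO basis, at B3LYP-D3(BJ)/def2-SVP. The two new contacts show a bond order of 0.18 for C6-C5 at the transition state and a bond order of 0.25 for C3-C1. Within the alkyne there is a bond order of 2.61 for C5-C1, and next to nitrogen a bond order of 1.39 for C3-N7. Expressed as progress, on average the two forming bonds stand at 21% of their change in bond order. As to the place of the saddle point on the path, the blind forecast that the transition state would be early holds: the saddle point is early.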